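`C[N+:8](C)([CH2:7][C:3](OC(F)(F)F)=[CH2:4])[O-:6]`

The drawing alone settles several things in this case. N8 carries two methyl groups, the oxygen O6 and the methylene carbon C7; it bears the formal positive charge, and O6 bears the formal negative one. C7 is bonded to C3, and C3 in turn carries a trifluoromethoxy group and a double bond to the terminal methylene carbon C4. In the reactant, O6 and C4 stand at the two ends of a chain that runs through N8, C7 and C3.

The step as drawn is `C[N+:8](C)([CH2:7][C:3](OC(F)(F)F)=[CH2:4])[O-:6]>>C[N:8](C)[O:6][CH2:4][C:3](OC(F)(F)F)=[CH2:7]`. As drawn, from left to right, this step is a [2,3]-Meisenheimer rearrangement of an allylic amine oxide.

Reading across the arrow, C4-O6 forms and C7-N8 breaks. C3-C7 rises to a double bond, and C4-C3 drops to a single bond. On the product side, O6 is bonded to both N8 and C4, and N8 keeps its two methyl groups. The formal charges are gone from N8 and O6. The trifluoromethoxy group remains on C3, which is now bonded to C4 as a methylene carbon bearing oxygen and to C7 as the terminal methylene carbon.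

The drawing names the bonds that differ between the two sides. It leaves open how high the path runs and in what sequence the bonds change. In what follows, energies are given in electronic energy at B3LYP-D3(BJ)/def2-SVP in the gas phase and a barrier is counted from the minimum at the reactant end of the path, unless something else is named, and charges are IAO charges and bond orders are Wiberg bond orders in the IAO basis.

The two bonds to follow along the path are C4-O6 and C7-N8. 26% into the stretch of the path in which the bonds change, the electronic energy at B3LYP-D3(BJ)/def2-SVP in the gas phase stands at 8.1 kcal/mol above the minimum at the reactant end of the path; C4-O6 is 2.45 Å long (bond order 0.15), C7-N8 is 1.86 Å long (0.58).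

Where does the transition state lie? The transition state lies at 49% of the stretch of the path in which the bonds change. How high does the path run there? The calculation puts the climb at a barrier of 10.1 kcal/mol above the minimum at the reactant end of the path, in electronic energy at B3LYP-D3(BJ)/def2-SVP in the gas phase. Beside that figure stands a barrier of 20.7 kcal/mol above the minimum at the reactant end of the path, in electronic energy at ωB97M-V/def2-TZVP//B3LYP-D3(BJ)/def2-SVP in the gas phase.

How far have the bond changes come at that saddle point? Judged by how far the bond changes have come at the transition state, 47% on average (under 40% early, over 60% late), the transition state is central; the per cent of the stretch says where it lies on the way, which is another measure. Do C4-O6 and C7-N8 change together or one after the other? Along the path C7-N8 changes before C4-O6. In terms of progress, C7-N8 has made half of its change by 39% of the stretch of the path in which the bonds change, and C4-O6 has made half of its change by 62% of that stretch. The path has a single stage.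

Beyond the transition state, the atoms to look at are again C4 and O6, along with C7 and N8. 98% into the stretch of the path in which the bonds change, the electronic energy at B3LYP-D3(BJ)/def2-SVP in the gas phase stands at 3.3 kcal/mol below the minimum at the reactant end of the path; C4-O6 is 1.48 Å long (bond order 0.90), C7-N8 is 2.61 Å long (0.04). From the point at 98% of that stretch the energy has 14.6 kcal/mol yet to fall to the minimum at the product end of the path. The step carries a -17.9 kcal/mol reaction energy between the minima at the two ends of the path, in electronic energy at B3LYP-D3(BJ)/def2-SVP in the gas phase.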